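What the forecaster can see is what we have on the board: `[Cl:8][c:4]1c(n(nc1C)C)C(=O)NCc1c(C(F)(F)F)cccc1.[n-:2]1nccc1>>c1(ccccc1C(F)(F)F)CNC(=O)c1[c:4](c(C)nn1C)-[n:2]1nccc1.[Cl-:8]`. It has the structures, the two bonds that change, the level, the medium and the question. It has no number of the calculation.

Let us read the drawing together. The substrate carries a five-membered ring with two adjacent nitrogens. In that ring, C4 bears Cl8 and stands between the carbon with the methyl group and the carbon with the carboxamide. The pyrazolide carries its negative charge on N2 as drawn. Between the two sides, C4-N2 forms and C4-Cl8 breaks.

What happens here is an attack by an anionic nucleophile on a halogen-bearing aromatic carbon.

The forecaster reasoned that C4 would be an electron-rich ring position and that the methyl group would enrich it further. It reasoned that only the carboxamide could offer real help. The pyrazolide should be a fairly weak nucleophile. In the gas phase the forecaster expected the anion to sit tightly at the amide hydrogen. That attraction would have to be partly reorganised before attack, and the long-range pull of the ions should give no discount on the barrier.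

For the saddle point, the forecaster reasoned that the ring could not hold much charge and that both bonds would have to change substantially. The new bond should be well advanced because the ring would need a strong push from the nucleophile before chloride could depart. The bond to chlorine should be clearly stretched because chloride would leave readily in the gas phase.

Now we open the calculation.

The neural network potential OrbMol v2 supplied both energies and geometries.

Gas-phase electronic energy is meant, counted from the complex of the two partners.

For the step on our board, we read a 35.2 kcal/mol barrier. The blind forecast of 36.0 kcal/mol for the barrier lies 0.8 kcal/mol over the calculated value. The calculation assigns the step a reaction energy of -29.1 kcal/mol, from start to end of the path, with the products still together as one complex. One arrangement and conformer of the partners was followed, and a lower one may exist.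

Next, the bond that forms. GFN2-xTB yielded charges and Wiberg bond orders. The product shows C4-N2 of length 1.41 Å at the path's product end. The saddle point carries a bond order of 0.46 for C4-N2 in the transition structure, with C4-N2 of length 1.86 Å in the transition structure. The forecast of 1.75 Å for C4-N2 is 0.11 Å shorter than the calculated value.

Between the two partners, the pyrazolide has given up electron density at the transition state, and the substrate has taken up electron density at the saddle point.

We turn to the bond that breaks. The reactant shows C4-Cl8 of length 1.72 Å at the path's start. The saddle point carries a bond order of 0.85 for C4-Cl8 at the transition state, with a C4-Cl8 distance of 1.83 Å at the saddle. The guess of 2.20 Å for C4-Cl8 is 0.37 Å longer than the calculated value. The potential aims to copy ωB97M-V in def2-TZVPD. The energy of the saddle point was lowered by three tenths of a kcal/mol, to agree with DFT on like steps. Not drawn is a hydrogen bond at the start, from a hydrogen on nitrogen of the substrate to a ring nitrogen of the pyrazolide.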